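Which way round does `[N-:2]=[N+:6]=[O:8]` add across the ring double bond of `CC(C)O[C:9]1=[CH:3]CCCC1`, and how high is the barrier for each orientation?

In the alkene the isopropoxy group sits on C9, and C9 is double-bonded to C3, which carries one hydrogen; both carbons belong to a six-membered ring. In the triatomic molecule the atoms run N2, N6, O8, so the two ends that can bond are N2 and O8. Two orientations are open. On the isopropoxy-bearing carbon at nitrogen path, `[N-:2]=[N+:6]=[O:8].CC(C)O[C:9]1=[CH:3]CCCC1>>CC(C)O[C@:9]12CCCC[C@H:3]1[O:8][N:6]=[N:2]2`, O8-C3 and N2-C9 form and give `CC(C)O[C@]12CCCC[C@H]1ON=N2`. On the isopropoxy-bearing carbon at oxygen path, `[N-:2]=[N+:6]=[O:8].CC(C)O[C:9]1=[CH:3]CCCC1>>CC(C)O[C@:9]12CCCC[C@H:3]1[N:2]=[N:6][O:8]2`, O8-C9 and N2-C3 form and give `CC(C)O[C@:9]12CCCC[C@H:3]1[N:2]=[N:6][O:8]2`. Either way a five-membered ring is fused to the six-membered ring, and C3-C9 and O8-N6 each drop to a single bond.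

The forecaster reasoned that the isopropoxy group would push electron density onto C3. C3 would then be the nucleophilic carbon, and C9 would bear positive character. The forecaster reasoned that N2 would be the electrophilic end of the dipole and that O8 would pair best with C9. To the forecaster, C3 with N2 and O8 with C9 would be the matched pairing, and the rival pairing would be mismatched in polarity. The forecaster thought that two oxygens on C9 would give the matched path added stabilisation. The forecaster expected that the isopropoxy-bearing carbon at oxygen path would have the lower barrier, and that the other path would lie above it by a clear margin.

Unless something else is named, barriers are counted from the separated molecules and given in electronic energy, in the gas phase, at ωB97M-V/def2-TZVP//B3LYP-D3(BJ)/def2-SVP. On the order of the two paths, the blind forecast that the isopropoxy-bearing carbon at oxygen path would have the lower barrier holds: the barrier in electronic energy above the separated molecules at ωB97M-V/def2-TZVP//B3LYP-D3(BJ)/def2-SVP in the gas phase on the isopropoxy-bearing carbon at nitrogen path, 33.7 kcal/mol, is higher than that on the isopropoxy-bearing carbon at oxygen path, 28.1 kcal/mol. The blind forecast of 5.0 kcal/mol for the gap by which the isopropoxy-bearing carbon at oxygen path would lie below the other, both barriers taken in electronic energy above the separated molecules at ωB97M-V/def2-TZVP//B3LYP-D3(BJ)/def2-SVP in the gas phase, came out 0.6 kcal/mol too small, which counts as a hit. The isopropoxy-bearing carbon at oxygen path is favoured over the isopropoxy-bearing carbon at nitrogen path, of the paths computed, and the barrier in electronic energy above the separated molecules at ωB97M-V/def2-TZVP//B3LYP-D3(BJ)/def2-SVP in the gas phase of the isopropoxy-bearing carbon at oxygen path lies 5.6 kcal/mol below that of the isopropoxy-bearing carbon at nitrogen path.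

What do the two transition states look like? By bond order is meant the Wiberg bond order in the IAO basis, by charge the IAO charge, at B3LYP-D3(BJ)/def2-SVP. Both transition states hold the reacting atoms in a ring of five atoms. Take O8-C3 and N2-C9 on the isopropoxy-bearing carbon at nitrogen path. O8-C3 has covered 39% of the way to its product bond order at the transition state of the isopropoxy-bearing carbon at nitrogen path, and N2-C9 has covered 43% of the way to its product bond order. The transition state of the isopropoxy-bearing carbon at nitrogen path is central. Now take O8-C9 and N2-C3 on the isopropoxy-bearing carbon at oxygen path. O8-C9 has covered 24% of the way to its product bond order at the transition state of the isopropoxy-bearing carbon at oxygen path, and N2-C3 has covered 48% of the way to its product bond order. N2-C3 is further along than O8-C9 at the transition state of the isopropoxy-bearing carbon at oxygen path, and the transition state of the isopropoxy-bearing carbon at oxygen path is early.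

Comparing the two products with the starting molecules, the reaction energy in electronic energy between the separate, relaxed molecules of the two sides at ωB97M-V/def2-TZVP//B3LYP-D3(BJ)/def2-SVP in the gas phase on the isopropoxy-bearing carbon at oxygen path, -15.3 kcal/mol, is lower than that on the isopropoxy-bearing carbon at nitrogen path, -11.2 kcal/mol. A second pair of barriers stands beside the first: the barrier in electronic energy above the separated molecules at B3LYP-D3(BJ)/def2-SVP in the gas phase on the isopropoxy-bearing carbon at nitrogen path, 27.8 kcal/mol, is higher than that on the isopropoxy-bearing carbon at oxygen path, 21.5 kcal/mol.

Where does the charge sit at the two transition states? The charge on N2 at the transition state of the isopropoxy-bearing carbon at nitrogen path, -0.21 e, and that at the transition state of the isopropoxy-bearing carbon at oxygen path, -0.20 e, are about the same. The ring carbons of the isopropoxy-bearing carbon at nitrogen path carry a charge of 0.22 e on C9 at the transition state of the isopropoxy-bearing carbon at nitrogen path and a charge of -0.10 e on C3. Those of the isopropoxy-bearing carbon at oxygen path carry a charge of 0.27 e on C9 at the transition state of the isopropoxy-bearing carbon at oxygen path and a charge of -0.18 e on C3. At the oxygen end, the charge on O8 at the transition state of the isopropoxy-bearing carbon at nitrogen path, -0.32 e, is more positive than that at the transition state of the isopropoxy-bearing carbon at oxygen path, -0.37 e.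

Does the charge on O8 at the transition state go along with the barrier in this pair?

In this pair the lower barrier in electronic energy above the separated molecules at ωB97M-V/def2-TZVP//B3LYP-D3(BJ)/def2-SVP in the gas phase goes with the more negative charge on O8 at the transition state.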